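How high is the barrier for the ring opening in `N#C[C@@H:1]1[C:6](=O)[CH:3]=[C:8]1c1ccc(C(F)(F)F)cc1>>N#C/[CH:1]=[C:8](/c1ccc(C(F)(F)F)cc1)[CH:3]=[C:6]=O`, and what does its transition state look like?

The forecaster's first thought was that the height of the barrier would rest on how well the partly broken ring bond could be stabilised in the partly opened geometry. To follow that thought, read the drawing slowly, starting on the left. The reactant holds a four-membered ring. C1 carries the cyano group and a hydrogen, C6 is the carbonyl carbon, C3 carries a hydrogen, and C8 carries the aryl ring with its trifluoromethyl group. Now look at the right side. The ring is gone, and an open chain runs through C1, C8, C3 and C6, with the oxygen on C6 as part of a ketene. C6-C1 breaks, C8-C1 rises to a double bond, C6-C3 rises to a double bond, and C3-C8 drops to a single bond.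

The step drawn here, read from left to right, is an electrocyclic ring opening of a cyclobutenone to a vinylketene.

Now come back to the forecaster, who had no numbers at all. The forecaster expected the cyano group to accept electron density from the breaking bond. It also expected that group to conjugate with the developing double bond between C1 and C8. The forecaster reasoned that the aryl group on C8 would extend the conjugation. It assumed that the trifluoromethyl group would make that ring a mild electron acceptor. The forecaster concluded that the barrier would sit somewhat below that of a plain cyclobutenone opening. The breaking bond should be stretched past a normal single bond and should stop short of complete rupture. The forecaster argued that the pull of the opening ring and the developing ketene would keep the transition state from lying very late. It concluded that the transition state would be central.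

With those ideas in mind, let us turn to the calculation, one question at a time. The saddle point has a single imaginary frequency of 490i cm-1, and the path has a single stage.

Start with the bond that goes, since everything else in the drawing hangs on it. The optimised structures have C6-C1 at 1.60 Å at the reactant end of the path and C6-C1 at 2.16 Å at the transition state. The forecast of 2.10 Å for C6-C1 is 0.06 Å shorter than the calculated value and counts as a hit.

Next, look at the electrons. The charges are IAO charges and the bond orders are of Wiberg's kind, in the IAO basis, at B3LYP-D3(BJ)/def2-SVP. At the carbonyl end of the breaking bond, the calculation has a charge of 0.39 e on C6 at the reactant end of the path and a charge of 0.44 e on C6 at the transition state. At the other end of it, the computed pair is a charge of -0.21 e on C1 at the reactant end of the path and a charge of -0.29 e on C1 at the transition state.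

How far have the bonds come at the saddle point? The ring bond stands at a bond order of 0.37 for C6-C1. Along the carbon framework, the same structure has a bond order of 1.30 for C6-C3, a bond order of 1.18 for C8-C1 and a bond order of 1.43 for C3-C8. C6-C1 stands at 61% of its change in bond order. The blind forecast that the transition state would be central does not hold: the transition state is late.

That leaves the energies, and we need to fix the convention for them. Energies are given in electronic energy at ωB97X-D/def2-SVP//B3LYP-D3(BJ)/def2-SVP in the gas phase, unless something else is named, and a barrier is counted from the minimum at the reactant end of the path. The two ends of the path are separated by a reaction energy in electronic energy between the minima at the two ends of the path at ωB97X-D/def2-SVP//B3LYP-D3(BJ)/def2-SVP in the gas phase that comes to -1.4 kcal/mol.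

What does a surrounding medium do to the barrier? Going from the gas phase to the SMD (solvation model based on density) continuum model of acetonitrile at B3LYP-D3(BJ)/def2-SVP, in electronic energy, moves the barrier, counted from the minimum at the reactant end of the path, by 0.3 kcal/mol, which counts as about the same. Going from the gas phase to the SMD (solvation model based on density) continuum model of toluene at B3LYP-D3(BJ)/def2-SVP, in electronic energy, moves the barrier, counted from the minimum at the reactant end of the path, by 0.4 kcal/mol, which counts as about the same.

Now for the height itself, which was your opening question. The barrier in electronic energy above the minimum at the reactant end of the path in the gas phase, always with the saddle point and the minima on both sides as optimised at B3LYP-D3(BJ)/def2-SVP, comes to 21.2 kcal/mol at B3LYP-D3(BJ)/def2-SVP, 21.2 kcal/mol at B3LYP-D3(BJ)/6-31G(d), 23.5 kcal/mol at M06-2X/def2-TZVP, 24.1 kcal/mol at ωB97M-V/def2-TZVP and 26.6 kcal/mol at ωB97X-D/def2-SVP. The blind forecast of 27.0 kcal/mol for the barrier in electronic energy above the minimum at the reactant end of the path at ωB97X-D/def2-SVP//B3LYP-D3(BJ)/def2-SVP in the gas phase lies 0.4 kcal/mol over the calculated value and counts as a hit.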